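I start with what is drawn: `Fc1cccc([N:5]=[N+:6]=[N-:2])c1.C[C:9](C)=[CH:1]CC#N>>C[C:9]1(C)[N:2]=[N:6][N:5](c2cccc(F)c2)[C@H:1]1CC#N`. N5 carries the fluorophenyl ring. N2 is the free end of the azide. C9 carries two methyl groups. C1 carries one hydrogen and a methylene that ends in the cyano group. Those are the four atoms I watch.

The step drawn here, read from left to right, is a 1,3-dipolar cycloaddition of an azide to an alkene.

Two bonds form: N5-C1 and N2-C9. C1-C9 drops to a single bond, and N5-N6 drops to a single bond. The product holds a five-membered ring of C9, N2, N6, N5 and C1.

How high should the climb be? The forecaster reasoned that an unactivated alkene would be sluggish toward the azide. It reasoned that this intermolecular addition would have no help. It also expected the two methyl groups on C9 and the arm on C1 to push the barrier upward. And the energy of the whole step? The forecaster reasoned that trading two pi bonds for two sigma bonds should release energy. It thought that the substituted ring and the lost conjugation of the azide with its aryl ring would trim that gain.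

Now I need a convention: here the level is ωB97M-V/def2-TZVP//B3LYP-D3(BJ)/def2-SVP in the gas phase, energies are told in electronic energy and a barrier is measured from the separated molecules, save where something else is named. I begin with the bare climb. The calculation gives a 19.9 kcal/mol barrier at ωB97M-V/def2-TZVP//B3LYP-D3(BJ)/def2-SVP in the gas phase, in electronic energy, above the separated molecules. The blind forecast of 24.0 kcal/mol for the barrier in electronic energy above the separated molecules at ωB97M-V/def2-TZVP//B3LYP-D3(BJ)/def2-SVP in the gas phase proved 4.1 kcal/mol too high.

I keep the same saddle point and change the kind of energy, one term at a time. With zero-point energy in, I have a 20.8 kcal/mol barrier at ωB97M-V/def2-TZVP//B3LYP-D3(BJ)/def2-SVP in the gas phase, in electronic energy with zero-point energy, above the separated molecules. Enthalpy comes next, and I write a 20.3 kcal/mol barrier at ωB97M-V/def2-TZVP//B3LYP-D3(BJ)/def2-SVP in the gas phase, in enthalpy, above the separated molecules. Free energy comes now, and the harmonic modes give a 35.0 kcal/mol barrier at ωB97M-V/def2-TZVP//B3LYP-D3(BJ)/def2-SVP in the gas phase, in free energy (harmonic, 1 atm), above the separated molecules.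

The standard state of a free energy names the reference at which each species is counted, a fixed molar concentration for dissolved species. On that molar footing, I note a 33.1 kcal/mol barrier at ωB97M-V/def2-TZVP//B3LYP-D3(BJ)/def2-SVP in the gas phase, in free energy (harmonic, 1 M), above the separated molecules. Grimme's treatment of the low modes gives a 35.5 kcal/mol barrier at ωB97M-V/def2-TZVP//B3LYP-D3(BJ)/def2-SVP in the gas phase, in free energy (low modes after Grimme, 1 atm), above the separated molecules. The same treatment on the molar footing gives a 33.6 kcal/mol barrier at ωB97M-V/def2-TZVP//B3LYP-D3(BJ)/def2-SVP in the gas phase, in free energy (low modes after Grimme, 1 M), above the separated molecules.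

I go back to electronic energy and hold the geometries still. Keeping the structures of the saddle point and of the minima on both sides as B3LYP-D3(BJ)/def2-SVP gave them, the barrier in electronic energy above the separated molecules in the gas phase is 13.1 kcal/mol at B3LYP-D3(BJ)/def2-SVP, 17.8 kcal/mol at B3LYP-D3(BJ)/def2-TZVP, 13.6 kcal/mol at PBE0-D3(BJ)/def2-SVP and 19.9 kcal/mol at ωB97M-V/def2-TZVP. I take each change against the geometry's own level. From B3LYP-D3(BJ)/def2-SVP to B3LYP-D3(BJ)/def2-TZVP//B3LYP-D3(BJ)/def2-SVP the barrier, counted from the separated molecules, rises by 4.7 kcal/mol; both barriers are in electronic energy in the gas phase. From B3LYP-D3(BJ)/def2-SVP to PBE0-D3(BJ)/def2-SVP//B3LYP-D3(BJ)/def2-SVP the barrier, counted from the separated molecules, moves by 0.5 kcal/mol: the two values count as about the same; both barriers are in electronic energy in the gas phase.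

I change the medium now, and I take the four continuum treatments in turn. At B3LYP-D3(BJ)/def2-SVP, in electronic energy, a conductor-like polarizable continuum model of acetonitrile in place of the gas phase raises the barrier, counted from the separated molecules, by 1.5 kcal/mol. Next, at B3LYP-D3(BJ)/def2-SVP, in electronic energy, the SMD (solvation model based on density) continuum model of acetonitrile in place of the gas phase moves the barrier, counted from the separated molecules, by 0.3 kcal/mol: the two values count as about the same. Then, at B3LYP-D3(BJ)/def2-SVP, in electronic energy, a conductor-like polarizable continuum model of toluene in place of the gas phase moves the barrier, counted from the separated molecules, by 1.0 kcal/mol: the two values count as about the same. Finally, at B3LYP-D3(BJ)/def2-SVP, in electronic energy, the SMD (solvation model based on density) continuum model of toluene in place of the gas phase moves the barrier, counted from the separated molecules, by 0.4 kcal/mol: the two values count as about the same.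

I turn to where the step leads. The path delivers a -24.4 kcal/mol reaction energy at ωB97M-V/def2-TZVP//B3LYP-D3(BJ)/def2-SVP in the gas phase, in electronic energy, between the minima at the two ends of the path. The path also shows a -19.5 kcal/mol reaction energy at B3LYP-D3(BJ)/def2-SVP in the gas phase, in electronic energy, between the minima at the two ends of the path. The step carries a -32.8 kcal/mol reaction energy at ωB97M-V/def2-TZVP//B3LYP-D3(BJ)/def2-SVP in the gas phase, in electronic energy, between the separate, relaxed molecules of the two sides. The blind forecast of -20.0 kcal/mol for the reaction energy in electronic energy between the separate, relaxed molecules of the two sides at ωB97M-V/def2-TZVP//B3LYP-D3(BJ)/def2-SVP in the gas phase proved 12.8 kcal/mol too high.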